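A: Here is the step: `Cc1cn([C@@H]2C[C@H](O)[C@@H](CC[C:3](CCl)=[O:6])O2)c(=O)[nH]c1=O.[RuH2:4]<-1<-2(<-[C-]#[O+])<-[P](CC[NH:5]1CC[P]2(C(C)C)C(C)C)(C(C)C)C(C)C>>Cc1cn([C@@H]2C[C@H](O)[C@@H](CC[C@@H:3](CCl)[O-:6])O2)c(=O)[nH]c1=O.[RuH+:4]<-1<-2(<-[C-]#[O+])<-[P](C(C)C)(CC[NH:5]2CC[P]1(C(C)C)C(C)C)C(C)C`

B: Walk me in from the far end.

A: A methyl group sits on a six-membered ring with two nitrogens and two carbonyls. One ring nitrogen joins a five-membered ring holding an oxygen and a hydroxyl group. From that ring a chain of two methylene groups runs to C3, which bears O6 and a chloromethyl group. Across the gap stands Ru4, with H4 and a second hydride on it.

B: What else sits on Ru4?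

A: In the starting complex Ru4 bears carbon monoxide and an amine pincer with two diisopropylphosphino arms. N5 carries H5. In the drawing an arrow marks a bond for which the ligand gives both electrons.

B: How do the two molecules stand?

A: The two molecules make up a single complex at the start.

B: What is the event?

A: The drawing shows a hydride transfer from ruthenium to a carbonyl carbon, which gives an ion pair. By the drawing, C3-H4 forms, and Ru4-H4 breaks.

B: Where do the figures come from?

A: The source of both geometries and energies is OrbMol v2, a neural network potential.

B: A blind forecaster had the drawing, the kind of step and a note on the starting form, and no number. It reasoned that the two hydrides, set opposite each other, weakened each other's bonds, leaving H4 strongly hydridic and easy to release from an electron-rich metal. It took the chloromethyl group as activating the carbonyl at C3 and stabilising the growing charge at O6, while H5, on the same face as H4, was poised to hydrogen-bond to O6. It therefore pictured a stepwise outer-sphere delivery with a low barrier, taxed somewhat by isopropyl groups crowding the ketone's approach. Charge separation in the gas phase looked costly, but a tight pair and a new carbon-hydrogen bond led it to call the step slightly uphill. With a strong donor, an activated acceptor and little net energy change, it placed the saddle point fairly early, with Ru4-H4 only a little stretched and C3-H4 still long.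

A: Now the calculation. Gas-phase electronic energy is meant, counted from the first minimum; a small network taught on like steps at ωB97M-V/def2-TZVPD adjusted the electronic energies and left the geometries unchanged. The profile opens with a climb of 4.4 kcal/mol to the saddle point. One conformer and arrangement of the partners was followed, and a lower one is not ruled out. On the barrier the forecaster named 9.0 kcal/mol, which is 4.6 kcal/mol too high. The end faces a return barrier of 6.3 kcal/mol. The end lies 1.9 kcal/mol below the start. For the end minus the start the guess came to 2.0 kcal/mol, 3.9 kcal/mol too high.

B: And the geometry of the transfer?

A: C3-H4 is 1.69 Å at the top of the barrier. The guess of 1.62 Å for C3-H4 at the saddle proved 0.07 Å too short. At the top of the barrier Ru4-H4 is 1.77 Å. On Ru4-H4 at the saddle the forecaster named 1.87 Å, which is 0.10 Å too long. The angle Ru4-H4-C3 is 145° at the top of the barrier. At the top of the barrier O6-C3 reads 1.25 Å. At the top of the barrier Ru4-N5 is 2.19 Å.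

B: What does H5 do?

A: N5-H5 reads 1.03 Å at the top of the barrier. O6···H5 comes to 1.94 Å at the top of the barrier. The angle N5-H5-O6 is 150° at the top of the barrier. H5 stays on N5, and at the end it holds O6 in an ion pair, and its own move was not followed.

B: And H4 in the final form?

A: The drawing omits it, but at the end H4 is still held by Ru4 as well. Bond lengths at the start and the end are left out, as too few were checked.

B: What stands behind the energies?

A: OrbMol v2 approximates ωB97M-V in def2-TZVPD. The electronic energies hold no zero-point energy, while a hydrogen moves in this step.

B: And the neighbouring steps?

A: The remaining steps of the cycle were left out.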